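Which bonds have to be made and which have to be broken, named by their atom labels? You can read them off the reaction as drawn: `Clc1ccc([C:9](/[CH:3]=[CH:6]\[CH:7]=[CH2:2])=[O:1])cc1>>Clc1ccc([C:9]2=[CH:3][CH:6]=[CH:7][CH2:2][O:1]2)cc1`. One bond is new: C2-O1, which joins the terminal methylene carbon C2 to the carbonyl oxygen O1. Does any bond break? None does: O1 stays on C9, each carbon of the chain stays on its neighbour, and every other change is a change of bond order.

So walk along the chain with me, starting at the oxygen. C9-O1 drops to a single bond. C3-C9 rises to a double bond. C6-C3 drops to a single bond. C7-C6 rises to a double bond. C2-C7 drops to a single bond. Do you see the alternation? The reactant has three double bonds in its chain: C9-O1, C6-C3 and C2-C7. The product has two there, C3-C9 and C7-C6, and it has the new C2-O1 bond.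

Now draw the curved arrows. The electrons of the double bond C2-C7 move into C7-C6, those of C6-C3 move into C3-C9, and those of C9-O1 move into C2-O1. Three arrows make one closed loop.

What about the shape of the chain as drawn? The double bond C6-C3 is cis, with C9 and C7 on the same side of it. The product has a six-membered ring made of O1, C9, C3, C6, C7 and C2, and the chlorophenyl group on C9 stands outside that ring, with none of its bonds among those that change.

What does it cost to get from the open chain to the ring?

No structure was relaxed in a solvent: each number there rests on single points at the gas-phase geometries and is set against the gas phase; energies are electronic, at B3LYP-D3(BJ)/def2-SVP, the barrier counted from the minimum at the reactant end of the path; 0.5 kcal/mol or less counts as about the same.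

For this ring closure, the calculation finds a barrier of 16.9 kcal/mol in the gas phase.

In acetonitrile the conductor-like model raises the barrier by 0.6 kcal/mol and SMD leaves it unchanged to the tenth of a kcal/mol: the second counts as about the same as in the gas phase.

In toluene the conductor-like model raises the barrier by 0.3 kcal/mol and SMD lowers it by 0.2 kcal/mol: both count as about the same as in the gas phase.

In the conductor-like model the barrier comes out about the same in acetonitrile and in toluene: 0.3 kcal/mol apart.

Charges are IAO charges.

The labelled atoms as drawn are the oxygen O1 and the five carbons C9, C3, C6, C7 and C2 of the chain, and at them C2-O1 forms, C3-C9 and C7-C6 rise to double bonds, and C9-O1, C6-C3 and C2-C7 drop to single bonds.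

Signs aside, the labelled atoms bear about as much charge at the transition state as at the reactant end of the path.

In every 100 steps computed alike whose labelled atoms bear about as much charge, signs aside, at the transition state, acetonitrile in the conductor-like model lowers the barrier in 51, raises it in 16 and leaves it about the same in 33: this step belongs to the 16 with the higher barrier; in SMD acetonitrile leaves this step's barrier about the same.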